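What happens when these two molecules react, and how high is the barrier: `C([C@@H]1[C@H]([C@@H](O)[C@@H](O1)n1c2c(c(NOC)nc([C:9]#[CH:5])n2)nc1)O)O.c1(ccc(F)cc1)C[N:4]=[N+:2]=[N-:7]>>CONc1nc(nc2c1ncn2[C@@H]1O[C@@H]([C@@H](O)[C@H]1O)CO)-[c:9]1[cH:5][n:4]([n:2][n:7]1)Cc1ccc(cc1)F`?

Good question, and the drawing is the place to begin. On the left stands the substrate, with its alkyne made of C5 and C9. C5 carries the hydrogen, and C9 is joined to a ring carbon that sits between two ring nitrogens. Beside it stands the fluorobenzyl azide, a chain of three nitrogens. N4 carries the benzyl group, N2 bears the formal plus charge, and N7, at the tip, bears the formal minus charge. Now look at the right side. The product holds a new five-membered ring. Go around that ring by its labels and you meet C5, N4, N2, N7 and C9. The new bonds are C5-N4 and C9-N7. C5 keeps its hydrogen, and the benzyl group stays on N4.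

As drawn, the step is a cycloaddition of an azide to a terminal alkyne that gives the 1,4-triazole.

Before we look at any number, let us hear how a blind forecast went. The forecaster was shown the structures, the changing bonds, the method and what was asked, and no number. The forecaster reasoned that the cost of bending both partners should be large with no catalyst present. It argued that the electron-poor ring on the alkyne should lower the acceptor orbital and make the alkyne more reactive. It thought that attraction between the two partners at the transition state should reduce the barrier further. The forecaster expected both forming bonds to be long at the transition state. It reasoned that C5-N4 should be further advanced. It argued that N4 should carry the greater nucleophilic character and that C5 should be the electrophilic end of the alkyne. It concluded that C9-N7 should be the longer of the forming bonds.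

Now let us turn to the calculation, taking one question at a time.

The energies and geometries come from a neural network potential named OrbMol v2. The potential imitates ωB97M-V with def2-TZVPD. A small network trained on similar steps at the potential's target DFT level corrected both geometries and energies. Gas-phase electronic energy is meant, measured from the separate molecules.

Take the two sides of the drawing together with the energies. The step as a whole carries a -81.7 kcal/mol reaction energy between the isolated, relaxed molecules of the two sides. Now for the height you asked about: the calculation gives the step an 18.1 kcal/mol barrier. The blind forecast of 16.0 kcal/mol for the barrier ended up 2.1 kcal/mol too low. The barrier rests on one starting conformer.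

Next comes the structure at the saddle point. GFN2-xTB gave charges and Wiberg bond orders. On the new bonds, the transition state shows a bond order of 0.29 for C5-N4 at the transition state and a bond order of 0.22 for C9-N7. The alkyne and azide bonds carry a bond order of 2.54 for C5-C9, a bond order of 1.45 for N4-N2 and a bond order of 2.13 for N2-N7.

Distances are the last thing to look at, and a yardstick helps. The product has C5-N4 at 1.34 Å at the path's product end and C9-N7 measuring 1.36 Å at the product end. The saddle point itself has C5-N4 at 2.06 Å at the saddle point. The forecast of 2.03 Å for C5-N4 lay 0.03 Å too short. On the other new bond, the optimised structure shows C9-N7 of length 2.24 Å at the saddle point. The forecast of 2.27 Å for C9-N7 proved 0.03 Å too long. Not drawn is a hydrogen bond at the start, from a hydroxyl hydrogen of the substrate to N7.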